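Start with what the forecaster could see, and what stayed hidden from it. It had the two drawn molecules, the bonds that change, and the method; it had no number at all. You are in the same position for a moment, so look at the structures. The reaction is `Cl[C:5]1=[CH:6]C[CH:7]=[CH:4]1.O=C[C:8](Cl)=[CH2:2]>>O=C[C@:8]1(Cl)[C@H:7]2C[C@H:6]([C:5](Cl)=[CH:4]2)[CH2:2]1`, and partner A is `Cl[C:5]1=[CH:6]C[CH:7]=[CH:4]1`, which bears C4, C5, C6 and C7, and partner B is `[CH2:2]=[C:8](Cl)C=O`, which bears C2 and C8. Partner A is a five-membered ring with a chlorine on C5. Partner B has a chlorine and an aldehyde group on C8, while C2 is a plain methylene end. Two new bonds appear: C6-C2 forms and C7-C8 forms. In the drawn product C5-C4 rises to a double bond, while C5-C6, C4-C7 and C2-C8 drop to single bonds.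

How did the forecaster argue from there? The forecaster reasoned that the aldehyde group pulls electron density away from the double bond of the second molecule. It reasoned that this pull should make C2 the most electrophilic carbon. The forecaster thought that the chlorine on C5 donates into the diene, so that C6 should be the more nucleophilic end. From this the forecaster expected a short distance between C6 and C2 at the transition state. The forecaster expected a clearly longer distance between C7 and C8, since in the forecaster's view C8 carries two substituents and should be harder to approach. For the energy, the forecaster argued that a polarised alkene and a willing diene should keep the barrier small for a cycloaddition. It thought that the doubly substituted C8 would push the value back up somewhat. With both new bonds still long, the forecaster concluded that the transition state would lie early on the path.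

Now to the optimised saddle point, whose reacting atoms form a ring of six atoms; it is endo, with the aldehyde carbonyl group s-cis to the C2-C8 double bond. What is the distance at the methylene end? The geometry shows C6-C2 measuring 2.00 Å at the transition state. The forecast of 2.12 Å for C6-C2 is 0.12 Å longer than the calculated value and counts as a hit. And the other new bond? There the structure has C7-C8 measuring 2.75 Å. On this second distance, the forecast of 2.58 Å for C7-C8 is 0.17 Å shorter than the calculated value.

How high is the climb? You need a convention before any energy: the level is ωB97M-V/def2-TZVP//B3LYP-D3(BJ)/def2-SVP in the gas phase and the energies are given in electronic energy, unless something else is named; a barrier is counted from the separated molecules. The choice of functional matters for the value you quote: keeping the structures of the saddle point and of the minima on both sides as B3LYP-D3(BJ)/def2-SVP gave them, the barrier in electronic energy above the separated molecules in the gas phase is 3.1 kcal/mol at B3LYP-D3(BJ)/def2-SVP, 3.6 kcal/mol at B3LYP-D3(BJ)/6-31G(d), 7.4 kcal/mol at M06-2X/6-311+G(d,p), 7.0 kcal/mol at M06-2X/6-31G(d) and 10.7 kcal/mol at ωB97M-V/def2-TZVP. The reference value is a barrier of 10.7 kcal/mol in electronic energy above the separated molecules at ωB97M-V/def2-TZVP//B3LYP-D3(BJ)/def2-SVP in the gas phase. As to that height, the blind forecast of 12.5 kcal/mol for the barrier in electronic energy above the separated molecules at ωB97M-V/def2-TZVP//B3LYP-D3(BJ)/def2-SVP in the gas phase lies 1.8 kcal/mol over the calculated value and counts as a hit.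

One question is left: where on the path does the saddle point sit? You answer it with bond orders, and bond orders are Wiberg bond orders in the IAO basis, at B3LYP-D3(BJ)/def2-SVP. In the calculation, C6-C2 has covered 49% of the way to its product bond order at the transition state, and C7-C8 has covered 16% of the way to its product bond order. You can also state that on average the two forming bonds stand at 32% of their change in bond order. Concerning the position of the saddle point, the blind forecast that the transition state would be early holds: the saddle point is early.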